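`N#Cc1ccc([N:8]=[N+:7]=[N-:6])cc1.C/[CH:3]=[CH:4]/C=O>>C[C@H:3]1[N:6]=[N:7][N:8](c2ccc(C#N)cc2)[C@@H:4]1C=O`

`C[Si](C)(C)[N:8]=[N+:7]=[N-:6].C/[CH:3]=[CH:4]/C=O>>C[Si](C)(C)[N:8]1[N:7]=[N:6][C@@H:3](C)[C@@H:4]1C=O`

Read from left to right, both reactions drawn here are of one class: each is a 1,3-dipolar cycloaddition of an azide to an alkene.

The two reactions differ in a single group, the substituent on N8: a 4-cyanophenyl group in the 4-cyanophenyl member, a trimethylsilyl group in the trimethylsilyl member. In the 4-cyanophenyl member a benzene ring is bonded to N8 through one ring carbon, and the cyano group stands para to that carbon. In the trimethylsilyl member N8 is bonded to a silicon atom that carries three methyl groups. Each of these molecules is an organic azide, a chain N8, N7, N6 in which N7 bears a formal positive charge and N6 a formal negative charge. The partner in both members is crotonaldehyde: its double bond joins C3, which carries a methyl group, to C4, which carries the aldehyde group. Two bonds form in each reaction, N8-C4 and N6-C3, and no bond breaks. N8-N7 drops to a single bond, and C4-C3 drops to a single bond. The changed group sits directly on N8, an atom that takes on a new bond, and it is attached to neither C3 nor C4. Each product is a triazoline, a five-membered ring of N8, N7, N6, C3 and C4 with a double bond between N6 and N7. In it N8 carries the varied group, C4 the aldehyde group and C3 the methyl group.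

All barriers here are electronic energies in the gas phase; no structure is optimised anew for either level: the geometries are those of B3LYP-D3(BJ)/def2-SVP; either member's barrier starts from the separated molecules; which barrier is the lower is said only for gaps over 1.0 kcal/mol. The 4-cyanophenyl member comes to a barrier of 20.5 kcal/mol at B3LYP/def2-SVP, the trimethylsilyl member to one of 23.1 kcal/mol, a gap of 2.6 kcal/mol with the 4-cyanophenyl member as the lower. For the 4-cyanophenyl member the barrier at B3LYP-D3(BJ)/def2-SVP is 12.7 kcal/mol, for the trimethylsilyl member it is 14.1 kcal/mol: the 4-cyanophenyl member has the lower barrier, by 1.4 kcal/mol. Between B3LYP/def2-SVP and B3LYP-D3(BJ)/def2-SVP the two barriers move by -7.8 kcal/mol (the 4-cyanophenyl member) and -9.0 kcal/mol (the trimethylsilyl member); the gap between the two, counted as the trimethylsilyl member's barrier less the 4-cyanophenyl member's, changes from +2.6 kcal/mol to +1.4 kcal/mol, by 1.2 kcal/mol. Among 490 counted pairs that 505 reactions of the class form, the same change of level moves a barrier by 7.5 kcal/mol in the median and a pair's gap by 0.6 kcal/mol, sizes without sign; eight of ten gaps move by 1.3 kcal/mol or less; among the 267 pairs with a called gap at B3LYP/def2-SVP the order is the same at B3LYP-D3(BJ)/def2-SVP for 218, the other way round for 1 and too close to call for 48; this pair is one of those counted. When a further pair of the class is taken up, the gap at B3LYP/def2-SVP stands for the gap at B3LYP-D3(BJ)/def2-SVP, give or take 1.3 kcal/mol in eight cases of ten; the barriers themselves move at least twice as far: 7.5 kcal/mol in the median against 0.6 kcal/mol; what is counted is what the change of level does to a pair's gap, not the error of either level. Here the gap moves by 1.2 kcal/mol, which is within the allowance of 1.3 kcal/mol; the pair's order holds: the 4-cyanophenyl member has the lower barrier at B3LYP/def2-SVP and at B3LYP-D3(BJ)/def2-SVP.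

How often such an estimate holds was counted on some computed cases of the class; for further cases it may hold less often.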